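The forecaster could see the drawn structures and the list of bonds that change. It could see no number from the calculation: no energy, no length, no bond order. The step as drawn is `CC[C:7]1=[C:8](C)[C@H:9]2[N:5]=[N:6][C@:1]1(C)[N:3]=[N:4]2>>CC[c:7]1[c:1](C)[n:6][n:5][cH:9][c:8]1C.[N:4]#[N:3]`.

As drawn, from left to right, this step is a retro-Diels-Alder loss of dinitrogen from the bicyclic adduct of an azine and an alkyne.

What do the structures themselves show? C1 and C9 are the two bridgeheads of the bicycle, and three bridges join them: N3-N4, N5-N6 and C7-C8. Each of these bridges is drawn with a double bond. C1 is quaternary and carries a methyl group, while C9 carries a hydrogen. C7 bears an ethyl group and C8 a methyl group.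

What has to change? Two bonds break, C1-N3 and N4-C9. N3-N4 is drawn double in the reactant and triple in the dinitrogen that leaves. The other product, `CC[c:7]1[c:8](C)[cH:9][n:5][n:6][c:1]1C`, is a six-membered ring. C1, C7, C8, C9, N5 and N6 stay behind in that ring, and the drawing makes every one of its bonds aromatic. In the reactant, C1-N6, C1-C7, C9-N5 and C9-C8 are drawn single.

How much driving force, how high a climb and how early a transition state would one expect from this? The forecaster reasoned that dinitrogen would be an exceptionally stable fragment to lose. It expected the remaining ring to gain full aromatic stabilization. It concluded that the step should be strongly exergonic and that the transition state should come early. It expected an easy extrusion and a barrier to match.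

Would the two breaking bonds stretch alike? The forecaster judged the two bonds to be inequivalent. It reasoned that the methyl group on the quaternary C1 would assist the loss of C1-N3. It expected C1-N3 to stretch further than N4-C9 at the transition state.

Now to the energies: here the level is ωB97M-V/def2-TZVP//B3LYP-D3(BJ)/def2-SVP in the gas phase, energies are told in free energy (harmonic, 1 atm) and a barrier is measured from the reactant at its lowest located minimum, save where something else is named. The calculation finds a reaction energy of -74.2 kcal/mol in free energy (harmonic, 1 atm) between the separate, relaxed molecules of the two sides at ωB97M-V/def2-TZVP//B3LYP-D3(BJ)/def2-SVP in the gas phase. On the way the molecule passes over a barrier that comes to 1.4 kcal/mol in free energy (harmonic, 1 atm) above the reactant at its lowest located minimum at ωB97M-V/def2-TZVP//B3LYP-D3(BJ)/def2-SVP in the gas phase. The blind forecast of 10.0 kcal/mol for the barrier in free energy (harmonic, 1 atm) above the reactant at its lowest located minimum at ωB97M-V/def2-TZVP//B3LYP-D3(BJ)/def2-SVP in the gas phase lies 8.6 kcal/mol over the calculated value.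

How long are the two breaking bonds? The optimised reactant has C1-N3 at 1.53 Å at the reactant end of the path and N4-C9 at 1.52 Å. The computed saddle point has C1-N3 at 1.70 Å at the transition state. The forecast of 1.95 Å for C1-N3 is 0.25 Å longer than the calculated value. The partner bond in that structure stands as N4-C9 at 1.68 Å. The forecast of 1.85 Å for N4-C9 is 0.17 Å longer than the calculated value.

What do the bonds around them look like at that point? By bond order is meant the Wiberg bond order in the IAO basis, by charge the IAO charge, at B3LYP-D3(BJ)/def2-SVP. The transition state carries C1-N3 with a bond order of 0.69 at the transition state and N4-C9 with a bond order of 0.71. The leaving pair of nitrogens shows N3-N4 with a bond order of 2.20. Within the ring the same structure has C1-N6 with a bond order of 1.03, C1-C7 with a bond order of 1.05 and C9-N5 with a bond order of 1.05. The remaining ring bonds appear as C9-C8 with a bond order of 1.07, N5-N6 with a bond order of 1.81 and C7-C8 with a bond order of 1.68.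

What happens to the charges on the four atoms of the breaking bonds? The carbon of the first bond appears as C1 with a charge of 0.14 e at the reactant end of the path and C1 with a charge of 0.14 e at the transition state. The other carbon appears as C9 with a charge of -0.01 e at the reactant end of the path and C9 with a charge of -0.01 e at the transition state. Of the two nitrogens, the calculation has N3 with a charge of -0.10 e at the reactant end of the path and N3 with a charge of -0.07 e at the transition state. Its partner shows N4 with a charge of -0.09 e at the reactant end of the path and N4 with a charge of -0.05 e at the transition state.

Finally, how does the path run, and how far along is the transition state? The path has a single stage, and along the path C1-N3 and N4-C9 change together. The transition state has a synchronicity of 0.98 at the transition state. C1-N3 stands at 24% of its change in bond order at the transition state, and N4-C9 stands at 23% of its change in bond order. The two breaking bonds have made 23% of their change in bond order on average. The blind forecast that the transition state would be early holds: the transition state is early.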